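Which bonds have to be made and broken in `C/[N:8]=[C:9](\C)[O:6][c:2]1cccc(C(=O)C(F)(F)F)c1>>C[N:8]([C:9](C)=[O:6])[c:2]1cccc(C(=O)C(F)(F)F)c1`?

The step drawn here, read from left to right, is a Chapman rearrangement.

The bond to be made is C2-N8, and the bond to be broken is C2-O6. C2 is the ring carbon that starts out joined to O6 and ends up joined to N8.

Take the reactant, `C/[N:8]=[C:9](\C)[O:6][c:2]1cccc(C(=O)C(F)(F)F)c1`, atom by atom. C2 belongs to a six-membered benzene ring and bears no hydrogen. At the meta position relative to C2, the ring carries a ketone carbonyl, and the far side of that ketone is a trifluoromethyl group. O6 is a bridging oxygen with single bonds to C2 and C9. C9 carries a methyl group, its single bond to O6 and a double bond to N8. N8 carries a methyl group of its own and is otherwise bonded to C9 alone. On that double bond, as drawn, the methyl group on N8 stands on the same side as the methyl group on C9, across from O6. The molecule is neutral, and no atom in it bears a formal charge.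

Besides the bonds at C2, O6-C9 rises to a double bond and C9-N8 drops to a single bond.

The product, `C[C:9](=[O:6])[N:8](C)[c:2]1cccc(C(=O)C(F)(F)F)c1`, is a tertiary amide. N8 now bears the ring through C2, its methyl group and C9, while C9 bears its methyl group and O6 as a carbonyl oxygen. Reactant and product are isomers, and the bonds of the ketone and the trifluoromethyl group stay as drawn.

Gas phase, electronic energies, barriers from the reactant at its lowest located minimum; the geometries come from B3LYP-D3(BJ)/def2-SVP.

This step's barrier is 40.7 kcal/mol at M06-2X/def2-TZVP and 38.1 kcal/mol at ωB97M-V/def2-TZVP: it moves by -2.6 kcal/mol.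

Over 102 steps of the class, computed alike, that change has a median of -3.0 kcal/mol; its middle eight tenths run from -3.7 kcal/mol to -2.7 kcal/mol: this step lies over the upper end of that span.

The barrier at M06-2X/def2-TZVP with the class's median added came within 0.7 kcal/mol of the barrier at ωB97M-V/def2-TZVP in eight of ten or more of these steps: allow for as much on a next step of the class.

Held against this step: the sum, 37.7 kcal/mol, lies 0.4 kcal/mol from the barrier at ωB97M-V/def2-TZVP, 38.1 kcal/mol: inside the allowance.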